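`CC1(C)C[C@H:9]2[CH:4]=[N:3][C@:2]1(C)[N:1]=[N:7]2`

C2-N1 and N7-C9: what becomes of these two bonds in `CC1(C)C[C@H:9]2[CH:4]=[N:3][C@:2]1(C)[N:1]=[N:7]2>>CC1(C)C[CH:9]=[CH:4][N:3]=[C:2]1C.[N:7]#[N:1]`?

The step drawn here, read from left to right, is a retro-Diels-Alder loss of dinitrogen from the bicyclic adduct of an azine and an alkene.

What does the reactant hold? In `CC1(C)C[C@H:9]2[CH:4]=[N:3][C@:2]1(C)[N:1]=[N:7]2` the bridgeheads are C2 and C9, and three bridges of two atoms each join them, giving three six-membered rings. One bridge is N1-N7, drawn double, with N1 on C2 and N7 on C9. The second is C4-N3, also drawn double, with N3 on C2 and C4 on C9. The third runs from C2 through a carbon bearing two methyl groups and then a methylene group to C9. Beyond its three ring bonds, C2 carries a methyl group, and C9 carries a hydrogen.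

Which bonds are lost? Two bonds break, C2-N1 and N7-C9, and these are the two that tie the nitrogen bridge to the bridgeheads. No bond forms between atoms that were apart in the reactant.

What is new in the products? In `[N:7]#[N:1]`, N1-N7 rises to a triple bond. `C[C:2]1=[N:3][CH:4]=[CH:9]CC1(C)C` is a single six-membered ring with one nitrogen. C2-N3 rises to a double bond, C4-N3 drops to a single bond, and C9-C4 rises to a double bond. C2 now bears its methyl group, the dimethyl-bearing carbon and the double bond to N3, and C9 bears its hydrogen, the methylene group and the double bond to C4.

Both barriers are electronic energies in the gas phase, counted from the reactant at its lowest located minimum, on geometries from B3LYP-D3(BJ)/def2-SVP. From B3LYP-D3(BJ)/def2-SVP to B3LYP-D3(BJ)/def2-TZVP this step's barrier goes from 6.8 kcal/mol to 5.5 kcal/mol: by -1.3 kcal/mol. Among the 376 steps of its class computed alike the median move is -1.3 kcal/mol; between -1.5 kcal/mol and -1.1 kcal/mol lie eight of ten: this step lies inside that span. For a next step of this class computed alike, add the class's median to its barrier at B3LYP-D3(BJ)/def2-SVP and allow 0.2 kcal/mol either way for the barrier at B3LYP-D3(BJ)/def2-TZVP: eight of ten or more of the counted steps lay inside. With nothing added this step's barriers at B3LYP-D3(BJ)/def2-SVP and at B3LYP-D3(BJ)/def2-TZVP lie 1.3 kcal/mol apart; adding the median gives 5.5 kcal/mol and leaves 0.0 kcal/mol: within the allowance. This step is one of the 376 steps counted.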